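`C[C:7](=[O:6])[O:3][CH2:1][CH2:4]C#N>>C[C:7]([OH:6])=[O:3].N#C[CH:4]=[CH2:1]`

`C[CH2:4][CH2:1][O:3][C:7](C)=[O:6]>>C[CH:4]=[CH2:1].C[C:7](=[O:3])[OH:6]`

Read from left to right, both reactions drawn here are of one class: each is an ester pyrolysis (syn elimination of an acid from a carboxylic or carbonic ester).

The single change between the two structures: C4 carries a cyano group in the 2-cyanoethyl member and a methyl group in the propyl member. That group stands directly on a reacting atom. C4 is the carbon that gives up H4, and C1 is its neighbour. The 2-cyanoethyl member is 2-cyanoethyl acetate and the propyl member is propyl acetate, with an identical acetyl part. The bond changes are the same for both: H4-O6 forms, H4-C4 breaks and C1-O3 breaks. C4-C1 rises to a double bond, O3-C7 rises to a double bond, and C7-O6 drops to a single bond. H4, C4, C1, O3, C7 and O6 make a ring of six atoms at the transition state. Both members give acetic acid; the alkene is acrylonitrile from the 2-cyanoethyl member and propene from the propyl member.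

At 1.0 kcal/mol or less a gap counts as too close to call; every barrier below is an electronic energy in the gas phase; a barrier means, for both members, the height above the reactant at its lowest located minimum; each structure is the one optimised at B3LYP-D3(BJ)/def2-SVP, whatever the level of its energy.

At B3LYP-D3(BJ)/def2-SVP one finds a barrier of 42.2 kcal/mol for the 2-cyanoethyl member and of 49.2 kcal/mol for the propyl member: the 2-cyanoethyl member has the lower barrier, by 7.0 kcal/mol.

At B3LYP-D3(BJ)/def2-TZVP, the 2-cyanoethyl member has a barrier of 42.3 kcal/mol and the propyl member one of 48.2 kcal/mol: the two lie 5.9 kcal/mol apart, and the 2-cyanoethyl member has the lower barrier.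

With the change of level the 2-cyanoethyl member's barrier moves by +0.1 kcal/mol and the propyl member's by -1.0 kcal/mol; the gap between the two, counted as the propyl member's barrier less the 2-cyanoethyl member's, changes from +7.0 kcal/mol to +5.9 kcal/mol, by 1.1 kcal/mol.

Over 195 counted pairs, made of 212 reactions of this class, the median size of a barrier's move is 1.0 kcal/mol, that of a gap's move 0.5 kcal/mol; 1.2 kcal/mol or less is the move of eight gaps in ten; of the 139 pairs with a called gap at B3LYP-D3(BJ)/def2-SVP the order is the same at B3LYP-D3(BJ)/def2-TZVP for 126, the other way round for none and too close to call for 13; this pair is among those counted.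

With a further pair of the class in view, what the gap is at B3LYP-D3(BJ)/def2-SVP serves as the estimate at B3LYP-D3(BJ)/def2-TZVP, and eight of ten stay within 1.2 kcal/mol of that; against a gap's 0.5 kcal/mol, a barrier's own median move is 1.0 kcal/mol: twice as much or more; none of these numbers says how accurate either level is.

Here the gap moves by 1.1 kcal/mol, which is within the allowance of 1.2 kcal/mol; the 2-cyanoethyl member has the lower barrier at B3LYP-D3(BJ)/def2-SVP and at B3LYP-D3(BJ)/def2-TZVP alike: the order holds.

How often such an estimate holds was counted on some computed cases of the class; for further cases it may hold less often.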